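In the diene `Cl[C:5]1=[CH:8][CH:7]=[CH:6]C1` a chlorine atom sits on C5, one end of the four-carbon chain C5, C8, C7, C6, and a methylene group ties C5 and C6 into a five-membered ring. In the second molecule, `[CH2:2]=[CH:1]C(=O)C(F)(F)F`, C1 bears a ketone carbonyl that carries a trifluoromethyl group, and C2 is an unsubstituted methylene end. The bonds C5-C1 and C6-C2 form, and the result is the bicyclic product `O=C([C@H]1C[C@H]2C=C[C@]1(Cl)C2)C(F)(F)F`. At the transition state the reacting atoms make a ring of six atoms, endo, with the enone s-cis.

The forecaster reasoned that the trifluoromethyl ketone pulls electron density out of the vinyl group and lowers its empty orbital. It reasoned that chlorine on C5 should change this pairing hardly at all. A ring diene already locked in the reactive shape was expected to pay a small price in distortion, so the climb should be an easy one for a cycloaddition. For the reaction energy the forecaster argued from the exchange of two pi bonds for two sigma bonds, and it thought that the closing of the bicyclic frame and the substituents would alter the usual release hardly at all.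

On conventions, what follows is electronic energy at ωB97M-V/def2-TZVP on geometries from B3LYP-D3(BJ)/def2-SVP in the gas phase wherever nothing else is named, with each barrier counted from the separated molecules. The saddle point then stands at a barrier of 7.7 kcal/mol in electronic energy above the separated molecules at ωB97M-V/def2-TZVP//B3LYP-D3(BJ)/def2-SVP in the gas phase. The blind forecast of 12.0 kcal/mol for the barrier in electronic energy above the separated molecules at ωB97M-V/def2-TZVP//B3LYP-D3(BJ)/def2-SVP in the gas phase came out 4.3 kcal/mol too high. The two sides of the reaction are separated by a -30.1 kcal/mol reaction energy in electronic energy between the separate, relaxed molecules of the two sides at ωB97M-V/def2-TZVP//B3LYP-D3(BJ)/def2-SVP in the gas phase. As to that quantity, the blind forecast of -38.0 kcal/mol for the reaction energy in electronic energy between the separate, relaxed molecules of the two sides at ωB97M-V/def2-TZVP//B3LYP-D3(BJ)/def2-SVP in the gas phase came out 7.9 kcal/mol too low.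

The same saddle point can be quoted in other kinds of energy. Zero-point energy is the vibrational energy that a molecule keeps even in its lowest vibrational state. Including it leads to a barrier of 9.6 kcal/mol in electronic energy with zero-point energy above the separated molecules at ωB97M-V/def2-TZVP//B3LYP-D3(BJ)/def2-SVP in the gas phase. Thermal terms give a barrier of 8.8 kcal/mol in enthalpy above the separated molecules at ωB97M-V/def2-TZVP//B3LYP-D3(BJ)/def2-SVP in the gas phase. Next comes a barrier of 23.5 kcal/mol in free energy (harmonic, 1 atm) above the separated molecules at ωB97M-V/def2-TZVP//B3LYP-D3(BJ)/def2-SVP in the gas phase. With the low modes treated differently the calculation has a barrier of 24.1 kcal/mol in free energy (low modes after Grimme, 1 atm) above the separated molecules at ωB97M-V/def2-TZVP//B3LYP-D3(BJ)/def2-SVP in the gas phase. Changing the standard state as well yields a barrier of 22.2 kcal/mol in free energy (low modes after Grimme, 1 M) above the separated molecules at ωB97M-V/def2-TZVP//B3LYP-D3(BJ)/def2-SVP in the gas phase.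

Other levels can be applied to unchanged geometries: keeping the structures of the saddle point and of the minima on both sides as B3LYP-D3(BJ)/def2-SVP gave them, the barrier in electronic energy above the separated molecules in the gas phase is 0.2 kcal/mol at B3LYP-D3(BJ)/def2-SVP, 0.3 kcal/mol at B3LYP-D3(BJ)/6-31G(d), 7.0 kcal/mol at ωB97X-D/6-311+G(d,p), 9.3 kcal/mol at ωB97X-D/def2-TZVP and 7.7 kcal/mol at ωB97M-V/def2-TZVP. Of the continuum solvents, going from the gas phase to the SMD (solvation model based on density) continuum model of toluene at B3LYP-D3(BJ)/def2-SVP, in electronic energy, moves the barrier, counted from the separated molecules, by 0.5 kcal/mol, which counts as about the same. For the polar medium, going from the gas phase to a conductor-like polarizable continuum model of acetonitrile at B3LYP-D3(BJ)/def2-SVP, in electronic energy, lowers the barrier, counted from the separated molecules, by 1.1 kcal/mol.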